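`CC[N:9]=[N+:5]=[N-:1].N#CC[CH:7]=[CH2:3]`

I start with what sits on the reacting atoms. N9 carries the ethyl group. N9 is bonded to the central N5, and N5 to the terminal N1. In the other molecule a double bond joins C7 and C3. C7 carries one hydrogen and a methylene arm that ends in the cyano group. C3 is a bare methylene end. So I have two outer nitrogens on one molecule and two alkene carbons on the other.

The step as drawn is `CC[N:9]=[N+:5]=[N-:1].N#CC[CH:7]=[CH2:3]>>CC[N:9]1[N:5]=[N:1][CH2:3][C@H:7]1CC#N`.

As drawn, from left to right, this step is a 1,3-dipolar cycloaddition of an azide to an alkene.

Now I read the changes off the drawing. N9-C7 forms. N1-C3 forms. C7-C3 drops to a single bond. N9-N5 drops to a single bond. The azide brings three atoms to the ring, and the alkene brings two. I count them: N9, N5, N1, C3, C7. That makes a ring of five atoms. N1 ends up bonded to N5 and C3. N9 ends up bonded to the ethyl group, N5 and C7. C3 ends up as a methylene group in the ring, between N1 and C7. The ethyl group stands outside the ring. The arm with the cyano group stands outside it too, on C7. C7 is a stereocentre in the product as drawn.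

I fix my terms before I take any number. Unless something else is named, an energy here is an electronic energy at B3LYP-D3(BJ)/def2-SVP in the gas phase and a barrier is counted from the complex of the two partners. By bond order is meant the Wiberg bond order in the IAO basis, by charge the IAO charge.

Where does the transition state lie? The transition state lies at 48% of the stretch of the path in which the bonds change.

I now take the pair N9 and C7 and the pair N1 and C3. 49% of the way along the stretch of the path in which the bonds change, the electronic energy at B3LYP-D3(BJ)/def2-SVP in the gas phase lies 18.0 kcal/mol above the complex of the two partners; N9-C7 measures 2.11 Å (bond order 0.35), N1-C3 measures 2.10 Å (0.41).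

How far have the two forming bonds come at the transition state? The two forming bonds have made 37% of their change in bond order at the transition state, on average: by that measure (under 40% early, over 60% late) it is early; where it lies on the way, in per cent of the stretch, is another measure.

How high is the barrier? The calculation gives a barrier of 18.0 kcal/mol above the complex of the two partners, in electronic energy at B3LYP-D3(BJ)/def2-SVP in the gas phase. Beside it stands a barrier of 22.9 kcal/mol above the complex of the two partners, in electronic energy at ωB97M-V/def2-TZVP//B3LYP-D3(BJ)/def2-SVP in the gas phase.

Along the path the bonds change in one stage.

I keep my eye on the same four atoms, N9, C7, N1 and C3, and go on along the path. 97% of the way along the stretch of the path in which the bonds change, the electronic energy at B3LYP-D3(BJ)/def2-SVP in the gas phase lies 12.7 kcal/mol below the complex of the two partners; N9-C7 measures 1.61 Å (bond order 0.89), N1-C3 measures 1.55 Å (0.95).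

From the point at 97% of that stretch the energy has 8.9 kcal/mol yet to fall to the minimum at the product end of the path. The step comes out with a -21.6 kcal/mol reaction energy between the minima at the two ends of the path, in electronic energy at B3LYP-D3(BJ)/def2-SVP in the gas phase.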